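What does it take for these two ketenes to join, and how should I read the barrier quoted for that step?

Start with the groups that sit on and next to the reacting atoms, as the reaction draws them: `C[C:5](Cl)=[C:7]=O.CC(F)=[C:8]=[O:6]>>C/C(F)=[C:8]1\[C@@:5](C)(Cl)[C:7](=O)[O:6]1`. The step drawn here, read from left to right, is a [2+2] cycloaddition of two ketenes to a 4-alkylidene beta-lactone (the diketene type).

Take the chlorine-bearing ketene on the left. C5 is its end carbon and bears a methyl group and a chlorine atom. A double bond joins C5 to C7, the central carbon, and C7 carries a second double bond to an oxygen that has no label. In the fluorine-bearing ketene, the central carbon is C8. One double bond joins C8 to O6, the terminal oxygen, and the other joins it to an unlabelled carbon that bears a methyl group and a fluorine atom. The chlorine therefore sits directly on a reacting atom, whereas the fluorine sits one atom away from one.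

Now the bonds. Two bonds form. C5-C8 joins the substituted end of the chlorine-bearing ketene to the central carbon of its partner, and C7-O6 joins the central carbon of the chlorine-bearing ketene to the terminal oxygen of its partner. C5-C7 drops to a single bond, and C8-O6 drops to a single bond. Each ketene thus spends one of its two double bonds, and no atom leaves.

The product has a new four-membered ring made up of C5, C8, O6 and C7. C5 now bears four different groups and is a stereocentre, drawn as one configuration. C7 is a ring carbonyl carbon bonded to O6, and C8 carries the double bond out of the ring to the carbon with the methyl group and the fluorine.

In this class two molecules meet at the saddle point; level, geometries and harmonic frequencies: B3LYP-D3(BJ)/def2-SVP; ideal gases, 298.15 K, 1 atm each; barriers count from the separated molecules. Added here are the changes in zero-point energy and thermal enthalpy and the entropy term, which is minus the temperature times the change in entropy. This reaction's barrier: 12.0 kcal/mol in electronic energy, 25.5 kcal/mol in free energy; the correction is +13.5 kcal/mol. Two molecules become one unit at the saddle point, so free motion turns into vibration: the entropy term alone comes to +13.3 kcal/mol. 272 reactions counted for the class: a median correction of +14.0 kcal/mol, four in five between +13.1 kcal/mol and +14.9 kcal/mol; here it lies inside that range. Adding 14.0 kcal/mol to the electronic barrier of each of these reactions gave the one in free energy to within 0.9 kcal/mol in at least four cases in five: the margin to keep. For this reaction the sum is 26.0 kcal/mol, the computed barrier 25.5 kcal/mol: a gap of 0.5 kcal/mol, inside the margin.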